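In this imine with a silyl group on its oxygen, which bonds change, and how high is the barrier?

Start with the drawing, and with what sits on the atoms that react: `CC(C)/[N:1]=[CH:9]/[CH:5]=[CH:8]\[O:6][SiH:3](C)C>>CC(C)[N:1](/[CH:9]=[CH:5]\[CH:8]=[O:6])[SiH:3](C)C`

The step drawn here, read from left to right, is a 1,5-shift of a silyl group from oxygen to nitrogen.

On the left, N1 carries an isopropyl group and is joined to C9 by a double bond. C9 bears one hydrogen and links to C5, and C5 is joined to C8 by a second double bond. C5 and C8 each bear one hydrogen as well, and C8 also bears O6. O6 has two neighbours, C8 and Si3. Si3 carries one hydrogen and two methyl groups. The five atoms N1, C9, C5, C8 and O6 make an open chain, with silicon at its oxygen end and the isopropyl group at its nitrogen end. As drawn, the isopropyl group and C5 are trans across the double bond between N1 and C9, and C9 and O6 are cis across the double bond between C5 and C8.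

Now the changes. N1-Si3 forms and O6-Si3 breaks. Along the chain, N1-C9 drops to a single bond and C9-C5 rises to a double bond. C5-C8 drops to a single bond and C8-O6 rises to a double bond. The hydrogens on C9, C5 and C8 stay in place, and so does the isopropyl group on N1.

New in the product is a nitrogen with three singly bonded groups, isopropyl, dimethylsilyl and C9, and a formyl group at the other end of the chain, whose oxygen O6 bears no silicon. N1 and C8 are cis across the new double bond between C9 and C5.

Counted from the reactant at its lowest located minimum; in this class one molecule passes through the saddle point; all at B3LYP-D3(BJ)/def2-SVP in the gas phase, the geometries and harmonic frequencies too. The energy that vibrations keep at absolute zero, the zero-point energy, differs between starting point and saddle point: that difference is added. A correction of +1.1 kcal/mol leads from 3.0 kcal/mol in electronic energy to 4.1 kcal/mol with zero-point energy. Over 46 counted reactions of the class: a median of +0.5 kcal/mol, +0.3 kcal/mol to +0.9 kcal/mol for four in five. A margin of 0.4 kcal/mol around the electronic barrier plus 0.5 kcal/mol took in at least four in five of these reactions: keep it for a further reaction. For this reaction the sum is 3.5 kcal/mol, the computed barrier 4.1 kcal/mol: a gap of 0.6 kcal/mol, outside the margin.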